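From `FC(F)(F)[C:7]#[N+:3][S-:8].CO[C@H](C)[CH:9]=[O:5]>>CO[C@H](C)[C@@H:9]1[C:7](C(F)(F)F)=[N:3][S:8][O:5]1`, the bonds to make are C7-C9 and S8-O5, and the multiple bonds C7-N3 and C9-O5 each give up one bond.

The step drawn here, read from left to right, is a 1,3-dipolar cycloaddition of a nitrile sulfide to a carbonyl group. This way round is one of two ways in which these two partners could add; calculation alone does not settle which way such partners take in an experiment.

The nitrile sulfide `FC(F)(F)[C:7]#[N+:3][S-:8]` is a chain of three heavy atoms, C7, N3 and S8. C7 carries a trifluoromethyl group and is triply bonded to N3, which has the formal plus charge, while S8 at the far end has the formal minus charge. The carbonyl partner `CO[C@H](C)[CH:9]=[O:5]` is an aldehyde: C9 carries one hydrogen, the double bond to O5 and a stereogenic carbon that bears a methoxy group, a methyl group and a hydrogen. The product `CO[C@H](C)[C@H:9]1[O:5][S:8][N:3]=[C:7]1C(F)(F)F` has no formal charges and contains a five-membered ring of C9, C7, N3, S8 and O5. In that ring, C7 carries the trifluoromethyl group and a double bond to N3, and S8 is bonded to N3 and O5. C9 is now a stereocentre, bonded to C7, O5, its hydrogen and the side chain with the methoxy group.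

The zero of every barrier is the separated molecules; a solvent model enters by single points alone, on the geometries optimised in the gas phase; every barrier here is an electronic energy at B3LYP-D3(BJ)/def2-SVP. This step has a barrier of 5.7 kcal/mol in the gas phase and one of 6.8 kcal/mol in a conductor-like polarizable continuum model of toluene: the change of medium shifts the barrier by +1.1 kcal/mol. Among the steps counted for the class, 52 in all, this change of medium moves the barrier by +1.9 kcal/mol in the median; +1.2 kcal/mol to +2.7 kcal/mol covers eight of ten steps; this step, itself not counted, lies below that span; the remark given above for this step is of the kind for which most steps were kept out of such counts. For a further step that belongs to this class, the barrier in the gas phase plus 1.9 kcal/mol serves as the estimate of the one in the conductor-like model of toluene; the margin on that is 0.8 kcal/mol (so far does the span reach from its median); the margin is on the shift alone, not on how true the continuum model is. Taking this step as the case, 5.7 kcal/mol plus 1.9 kcal/mol is 7.6 kcal/mol; in the conductor-like model of toluene the calculation finds 6.8 kcal/mol, so that 0.8 kcal/mol lies between the two, inside the margin; the barrier in the gas phase, left as it is, lies 1.1 kcal/mol from the value computed in the conductor-like model of toluene; a step past the span's end nearer the median may still be inside the margin, which goes by the longer side.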